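The difluoromethyl member: `C[CH2:1][OH:3].C[C@H](C(F)F)[CH:8]=[O:4]>>C[CH:1]=[O:3].C[C@H](C(F)F)[CH2:8][OH:4]`. The (methoxycarbonyl)methyl member: `C[CH2:1][OH:3].COC(=O)C[C@H](C)[CH:8]=[O:4]>>C[CH:1]=[O:3].COC(=O)C[C@H](C)[CH2:8][OH:4]`. The pair shown is made of two reactions of a single class: each time, from left to right as drawn, an uncatalysed transfer of two hydrogens from an alcohol to a carbonyl group.

Both reactions start from ethanol, and both give acetaldehyde on the right-hand side. In ethanol, C1 carries O3, with H1 on C1 and H3 on O3. The partner on the left-hand side is an aldehyde in each member, with C8 as its carbonyl carbon and O4 as its carbonyl oxygen. On the right-hand side that partner stands as a primary alcohol. The right-hand side has two bonds that the left-hand side lacks: H1-C8 and H3-O4. Two bonds of the left-hand side are gone: H1-C1 and O3-H3. C1-O3 rises to a double bond, and C8-O4 drops to a single bond. All of this is common to both members.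

One group is changed from member to member: a difluoromethyl group in the one, a (methoxycarbonyl)methyl group in the other. On the left-hand side it is attached to the carbon next to C8, the stereocentre of the aldehyde. On the right-hand side it stands on that same carbon, next to C8, which now bears the hydroxyl group.

For both members the reaction energy is taken between the separate, relaxed molecules of the two sides, right-hand side less left-hand side; only the medium changes; the reaction energies stay electronic and at B3LYP-D3(BJ)/def2-SVP; a difference of 1.0 kcal/mol or less is too close to call; above that, the lower reaction energy is the more negative or less positive one; in the solvent model no structure is relaxed again: reactants and products stand as optimised in the gas phase. In the gas phase, -3.9 kcal/mol is computed as the reaction energy of the difluoromethyl member, -3.4 kcal/mol as that of the (methoxycarbonyl)methyl member, 0.5 kcal/mol from each other: no lower member is named. In a conductor-like polarizable continuum model of acetonitrile the difluoromethyl member shows a reaction energy of -3.6 kcal/mol, the (methoxycarbonyl)methyl member one of -2.0 kcal/mol; the difluoromethyl member's reaction energy is the lower of the two, by 1.6 kcal/mol. The difference, the (methoxycarbonyl)methyl member's reaction energy less the difluoromethyl member's, is itself a reaction energy: that of a formal exchange, the (methoxycarbonyl)methyl member's reaction run forwards and the difluoromethyl member's run backwards. As the medium changes, the difluoromethyl member's reaction energy shifts by +0.3 kcal/mol, the (methoxycarbonyl)methyl member's by +1.4 kcal/mol; the difference between the two changes by 1.1 kcal/mol, from +0.5 kcal/mol to +1.6 kcal/mol. Within the class (242 counted pairs from 215 reactions), 0.5 kcal/mol is the median size of a difference's change, 0.8 kcal/mol that of a reaction energy's shift; in eight pairs out of ten the change is 1.1 kcal/mol or less; of 153 pairs with a lower member in the gas phase, that member is still the lower in the conductor-like model of acetonitrile in 143, the other one in none, and the call is too close in 10; the pairs counted for the class include this pair. For a pair of the class that was not counted, take the difference in the conductor-like model of acetonitrile to be its value in the gas phase: within 1.1 kcal/mol of that value eight times out of ten; the ranking is kept in 143 of 153 ranked pairs; a difference changes by 0.5 kcal/mol in the median, a reaction energy on its own shifts by 0.8 kcal/mol: more, though not twice as much; what is measured is the change of medium, not the error of the continuum model. Held against that rule, this pair's difference changes by 1.1 kcal/mol, within the rule's 1.1 kcal/mol; in the gas phase no lower member can be named, while in the conductor-like model of acetonitrile the difluoromethyl member lies lower.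

How often such an estimate holds was counted on some computed cases of the class; for further cases it may hold less often.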